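A forecaster handed only the structures, the list of changing bonds, the level of theory and the medium can see the whole connectivity of this step and none of the calculation's numbers: `C[CH:8](N)[C:6](C)(N)[CH2:9][OH:3]>>C[CH:8](N)[CH2:9][C:6](C)(N)[OH:3]`. In the reactant, C6 carries a methyl group, an amino group, C8 and the methylene carbon C9, and C9 bears the hydroxyl oxygen O3. C8 carries its own methyl and amino groups. In the product, C9 stands between C8 and C6, and O3 sits on C6, which keeps its methyl and amino groups. C6 and C9 remain joined throughout. Two bonds form, C8-C9 and C6-O3, and two break, C6-C8 and C9-O3, and the reacting atoms make a ring of four atoms at the transition state.

The forecaster pictured a single exchange across that ring. The forecaster reasoned that nothing would leave, that nothing would be protonated and that no pi system would be available to spread the electrons in flight. The carbon framework would have to distort badly, and the forecaster concluded that the barrier should stand well above what any realistic ionic or stepwise route would cost. The forecaster judged the product to be roughly as stable as the reactant. Little bias was expected between the two ends, so the transition state should sit near the middle of the path. The forecaster reasoned that the forming C8-C9 bond should be long at that point. C9-O3 was expected to be similarly stretched and slightly shorter because a carbon-oxygen bond starts from a shorter equilibrium distance.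

The energies are the natural place to begin. Unless something else is named, an energy here is an electronic energy at B3LYP-D3(BJ)/def2-SVP in the gas phase, and a barrier is counted from the minimum at the reactant end of the path. Between the two ends of the exchange lies a -2.1 kcal/mol reaction energy in electronic energy between the minima at the two ends of the path at B3LYP-D3(BJ)/def2-SVP in the gas phase. The optimised saddle point has a single imaginary frequency of 702i cm-1. Reaching it means a barrier in electronic energy above the minimum at the reactant end of the path at B3LYP-D3(BJ)/def2-SVP in the gas phase that comes to 92.5 kcal/mol. The blind forecast of 78.0 kcal/mol for the barrier in electronic energy above the minimum at the reactant end of the path at B3LYP-D3(BJ)/def2-SVP in the gas phase was 14.5 kcal/mol too low.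

Distances come next. For the forming bond, the optimised geometries have C8-C9 measuring 1.54 Å at the product end of the path and C8-C9 measuring 2.15 Å at the transition state. The forecast of 2.10 Å for C8-C9 was 0.05 Å too short, which counts as a hit. For the breaking carbon-oxygen bond, they have C9-O3 measuring 1.40 Å at the reactant end of the path and C9-O3 measuring 2.02 Å at the transition state. The forecast of 2.05 Å for C9-O3 was 0.03 Å too long, which counts as a hit. The breaking carbon-carbon bond goes with C6-C8 measuring 1.56 Å at the reactant end of the path and C6-C8 measuring 2.47 Å at the transition state. The forming carbon-oxygen bond goes with C6-O3 measuring 1.44 Å at the product end of the path and C6-O3 measuring 2.39 Å at the transition state.

The motion at the saddle point singles out two of the four bonds: of the stretching of the four forming and breaking bonds in the imaginary mode, C8-C9 makes up 47%, and of the stretching of the four forming and breaking bonds in the imaginary mode, C9-O3 makes up 43%. Electron density can be followed as well, and by bond order is meant the Wiberg bond order in the IAO basis, by charge the IAO charge. The oxygen appears as O3 with a charge of -0.55 e at the reactant end of the path and O3 with a charge of -0.83 e at the transition state. Its new partner appears as C6 with a charge of 0.11 e at the reactant end of the path and C6 with a charge of 0.25 e at the transition state.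

What remains is the look of the transition state. The path has a single stage. C6-C8 stands at 82% of its change in bond order at the transition state, and C9-O3 stands at 70% of its change in bond order. C8-C9 stands at 38% of its change in bond order, and C6-O3 stands at 8% of its change in bond order. Along the path C9-O3 changes before C6-O3, and along the path C6-O3 lags behind C6-C8. On average the four forming and breaking bonds stand at 50% of their change in bond order at the transition state. The blind forecast that the transition state would be central holds: the saddle point is central.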